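The question is which bonds change in the step `[CH2:6]=[CH:5][CH:3]=[CH2:8].O=C1C=CC(=O)[CH:1]=[C:9]1F>>O=C1C=CC(=O)[C@@H:1]2[CH2:8][CH:3]=[CH:5][CH2:6][C@:9]12F`, and how high its barrier is. As drawn, from left to right, this step is a Diels-Alder reaction. Two bonds have to be made, C6-C9 and C8-C1, and none has to be broken outright. The diene, `[CH2:6]=[CH:5][CH:3]=[CH2:8]`, is butadiene, a chain of four carbons with C6 and C8 as its methylene ends. The dienophile, `O=C1C=CC(=O)[C:9](F)=[CH:1]1`, is a fluorobenzoquinone, a six-membered ring with two carbonyl groups. Its reacting double bond is C9-C1: C9 bears fluorine and is joined to one carbonyl carbon, while C1 bears hydrogen and is joined to the other. C6-C5, C3-C8 and C9-C1 each drop to a single bond, and C5-C3 rises to a double bond. At the saddle point the reacting atoms form a ring of six atoms, and its shape is exo. The product, `O=C1C=CC(=O)[C@@:9]2(F)[CH2:6][CH:5]=[CH:3][CH2:8][C@@H:1]12`, has a new six-membered carbon ring, fused to the old ring along C9-C1. C9 now bears fluorine and C6, and C1 bears hydrogen and C8. The two barriers told here count from the separated molecules; in this class two molecules meet at the saddle point; all at B3LYP-D3(BJ)/def2-SVP in the gas phase, the geometries and harmonic frequencies too. The energy that vibrations keep at absolute zero, the zero-point energy, differs between starting point and saddle point: that difference is added to the electronic barrier. This step's barrier: 11.5 kcal/mol in electronic energy, 13.1 kcal/mol with zero-point energy; the correction is +1.6 kcal/mol. Counted over 3,922 of the class's steps, the correction has a median of +1.7 kcal/mol; the middle four fifths reach from +1.3 kcal/mol to +2.1 kcal/mol; the step told here lies inside that range. To estimate a further step of this class, add 1.7 kcal/mol to its electronic barrier and expect to be within 0.4 kcal/mol, as for at least four in five counted steps. This step's own sum, 13.2 kcal/mol, misses the computed 13.1 kcal/mol by 0.1 kcal/mol: inside the margin.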